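Which bonds have to be made and broken in `Clc1cc[c:6]([N+:3]#[C-:5])cc1>>Clc1cc[c:6]([C:5]#[N:3])cc1`, and what does the calculation give for its two sides?

The step drawn here, read from left to right, is a rearrangement of an isocyanide to a nitrile.

C6-C5 forms and C6-N3 breaks. The reactant is `[C-:5]#[N+:3][c:6]1ccc(Cl)cc1`, para-chlorophenyl isocyanide, and the product is `[N:3]#[C:5][c:6]1ccc(Cl)cc1`, para-chlorobenzonitrile; one molecule stands on each side. C6 is the ring carbon para to the chlorine, and it is the one ring atom with a bond that changes. In the reactant, C6 bears the isocyano group through N3, and C5 is the terminal atom of that group. As drawn, a triple bond joins N3 and C5, with a formal positive charge on N3 and a formal negative charge on C5. In the product, C6 bears the cyano group through C5, and N3 is the terminal atom of that group. Both atoms are drawn uncharged there, joined by a triple bond.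

The two reaction energies told here are taken between the reactant and the product, each at its lowest located minimum, as the product side's energy less the reactant side's; the class is one in which one molecule becomes another; everything here is at B3LYP-D3(BJ)/def2-SVP in the gas phase, the geometries and harmonic frequencies too; 298.15 K, every species an ideal gas at 1 atm. The correction of this step is +0.4 kcal/mol: its reaction energy is -19.4 kcal/mol in electronic energy and -19.0 kcal/mol in free energy. +0.1 kcal/mol is the entropy term by itself: with the count of molecules unchanged, translation carries over and rotation nearly so; the rest of the correction, +0.3 kcal/mol, is zero-point energy and thermal enthalpy. Whatever the class, over 14,077 computed steps in which one molecule becomes another, the largest with 26 non-hydrogen atoms, the correction has a median of 0.0 kcal/mol, and four in five lie between -1.7 kcal/mol and +2.8 kcal/mol; without a class to go by, the estimate is the electronic reaction energy itself, give or take 2.8 kcal/mol. In this class by itself 192 steps are counted: a median correction of +0.4 kcal/mol, with four in five from +0.1 kcal/mol to +0.5 kcal/mol; this step's own correction lies inside that range. The finer rule puts the reaction energy in free energy of a further step of the class at its electronic reaction energy plus 0.4 kcal/mol, margin 0.3 kcal/mol, as far as that range reaches from the median; it is the correction's spread that the margin measures: how accurate the reaction energy is at this level is another matter. This step by the coarser rule: -19.4 kcal/mol unchanged, against -19.0 kcal/mol from the calculation, a gap of 0.4 kcal/mol, inside that rule's margin of 2.8 kcal/mol. With the class's median, -19.4 kcal/mol plus 0.4 kcal/mol, the estimate for this step, -19.0 kcal/mol, meets the computed value to the tenth; of the two the class's rule lands nearer.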